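The forecaster could see the drawn structures, the list of bonds that change, and the level and medium to be used. No energy, no length and no bond order from the calculation was in view. The reactant is `C[CH:2]1[N:3](N)[C:6](=O)[CH2:4]1`, a four-membered ring made of C2, N3, C6 and C4. C2 carries a methyl group, N3 carries an amino group, and C6 is the carbonyl carbon. The products are `C/[CH:2]=[N:3]\N` and `O=[C:6]=[CH2:4]`.

What has to happen can be read off these drawings. C2-C4 breaks and N3-C6 breaks. C2-N3 rises to a double bond in one fragment, and C4-C6 rises to a double bond in the other. At the saddle point the reacting atoms form a ring of four atoms.

How would the two breaking bonds share the work? The forecaster reasoned that N3-C6 draws support from the nitrogen lone pair next to the carbonyl group. It should therefore stay close to its ring length at the saddle point. The forecaster pictured C2-C4 as a link between two ordinary carbons, and it expected that bond to be the stretched one.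

Where would the saddle point lie, and how high? The forecaster argued that two sigma bonds are traded for two pi bonds, so the step should cost energy. From this the forecaster inferred a late transition state. The amino group and the methyl group were expected to ease the climb somewhat, and the guessed barrier was set with that in mind.

Now the geometry. In the ring the optimised structure has C2-C4 measuring 1.56 Å at the reactant end of the path, and the saddle point shows C2-C4 measuring 2.47 Å at the transition state. On this carbon-carbon distance, the forecast of 2.20 Å for C2-C4 is 0.27 Å shorter than the calculated value.

The amide bond comes next. The path begins with N3-C6 measuring 1.37 Å at the reactant end of the path, and at its top stands N3-C6 measuring 1.63 Å at the transition state. The forecast of 1.60 Å for N3-C6 is 0.03 Å shorter than the calculated value and counts as a hit.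

How far has each bond come in terms of bond order? A word on definitions: bond orders are Wiberg bond orders in the IAO basis and charges are IAO charges, at B3LYP-D3(BJ)/def2-SVP. The calculation finds a C2-C4 bond order of 0.31 at the transition state and an N3-C6 bond order of 0.67. The two bonds that stay in the fragments show a C4-C6 bond order of 1.38 and a C2-N3 bond order of 1.24. In terms of progress, C2-C4 has covered 69% of the way to its product bond order, while N3-C6 has covered 43% of the way to its product bond order. As an overall figure, the two breaking bonds have made 56% of their change in bond order on average. Regarding the place of the saddle point on the path: the blind forecast that the transition state would be late does not hold: this is a central transition state.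

What does the climb cost? For the energies, what follows is electronic energy at ωB97M-V/def2-TZVP on geometries from B3LYP-D3(BJ)/def2-SVP in the gas phase wherever nothing else is named, with each barrier counted from the minimum at the reactant end of the path. The two ends of the path are separated by a 28.6 kcal/mol reaction energy in electronic energy between the minima at the two ends of the path at ωB97M-V/def2-TZVP//B3LYP-D3(BJ)/def2-SVP in the gas phase. The saddle point stands at a 65.1 kcal/mol barrier in electronic energy above the minimum at the reactant end of the path at ωB97M-V/def2-TZVP//B3LYP-D3(BJ)/def2-SVP in the gas phase. As to that height, the blind forecast of 45.0 kcal/mol for the barrier in electronic energy above the minimum at the reactant end of the path at ωB97M-V/def2-TZVP//B3LYP-D3(BJ)/def2-SVP in the gas phase lies 20.1 kcal/mol under the calculated value.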